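`CCO/[C:5]([CH3:9])=[CH:7]/[C:2](C)=[O:1]`

Trust nothing that the drawing cannot show, and begin with the drawing. On the left, C5 carries an ethoxy group and the methyl carbon C9, which holds H9. C7 bears one hydrogen and joins C5 to C2, and C2 carries another methyl group and the carbonyl oxygen O1. The step as drawn is `CCO/[C:5]([CH3:9])=[CH:7]/[C:2](C)=[O:1]>>CCO[C:5](=[CH2:9])/[CH:7]=[C:2](/C)[OH:1]`. On the right, C5 still carries the ethoxy group, C9 has become a methylene end, and O1 holds the former H9 as a hydroxyl group. H9-C9 breaks and H9-O1 forms. C9-C5 rises to a double bond, and so does C7-C2. C5-C7 drops to a single bond, and C2-O1 does the same.

As drawn, from left to right, this step is a [1,5] sigmatropic shift of hydrogen from a methyl group, cis to the carbonyl group, to the oxygen of an enone or enal, giving a dienol.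

The forecaster reasoned that the barrier would be paid for by a strong carbon-hydrogen bond breaking at C9. The forecaster judged the dienol less stable than the enone. Since the step would then run uphill, the transition state should lie late and look like the dienol. The forecaster expected the two bonds to H9 to change together. It reasoned that the path should run as one stage from enone to dienol.

In the calculation, energies are given in electronic energy at B3LYP-D3(BJ)/def2-SVP in the gas phase and a barrier is counted from the minimum at the reactant end of the path, unless something else is named. Bond orders are Wiberg bond orders in the IAO basis.

Where do H9 and O1 stand on the climb? Once 26% of the stretch of the path in which the bonds change lies behind, the electronic energy at B3LYP-D3(BJ)/def2-SVP in the gas phase has come to 15.8 kcal/mol above the minimum at the reactant end of the path; H9-O1 measures 1.59 Å (bond order 0.12), H9-C9 measures 1.13 Å (0.78).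

Where, then, does the crossing of H9 from C9 to O1 reach its top? The transition state lies at 47% of the stretch of the path in which the bonds change. The blind forecast that the transition state would be late does not hold: judged by how far the bond changes have come at the transition state, 56% on average (under 40% early, over 60% late), the transition state is central; the per cent of the stretch says where it lies on the way, which is another measure.

How high is that top? The calculation gives a barrier of 29.3 kcal/mol at ωB97M-V/def2-TZVP//B3LYP-D3(BJ)/def2-SVP in the gas phase, in electronic energy, above the minimum at the reactant end of the path. Beside it stands a barrier of 27.0 kcal/mol at B3LYP-D3(BJ)/def2-SVP in the gas phase, in electronic energy, above the minimum at the reactant end of the path. The blind forecast of 36.0 kcal/mol for the barrier in electronic energy above the minimum at the reactant end of the path at B3LYP-D3(BJ)/def2-SVP in the gas phase came out 9.0 kcal/mol too high.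

And do H9-C9 and H9-O1 move as a pair, or one after the other? H9-C9 reaches half of its change at 44% of the stretch of the path in which the bonds change, and H9-O1 reaches half of its change at 45% of that stretch. At the saddle point, H9-C9 and H9-O1 are about equally far along at the transition state. The sequence: the blind forecast that the two bonds would change together along the path is left without a verdict here.

What is left of H9-C9 once H9 has passed the saddle point, and how firmly does H9-O1 hold? Once 74% of the stretch of the path in which the bonds change lies behind, the electronic energy at B3LYP-D3(BJ)/def2-SVP in the gas phase has come to 21.0 kcal/mol above the minimum at the reactant end of the path; H9-O1 measures 1.00 Å (bond order 0.71), H9-C9 measures 1.74 Å (0.13).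

The path goes on beyond the point at 74% of that stretch: the energy there is still 5.4 kcal/mol above the minimum at the product end of the path. The step comes with a reaction energy of 15.6 kcal/mol at B3LYP-D3(BJ)/def2-SVP in the gas phase, in electronic energy, between the minima at the two ends of the path.

How many stages does the path from C9 to O1 run in? The blind forecast that the path would run in one stage holds: the path runs in one stage.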